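Which groups sit on the reacting atoms, as drawn? The step reads `c1ccc([N+:4](=[CH2:7])[O-:1])cc1.CC[C:6]#[CH:8]>>CC[C:6]1=[CH:8][O:1][N:4](c2ccccc2)[CH2:7]1`.

As drawn, from left to right, this step is a 1,3-dipolar cycloaddition of a nitrone to an alkyne.

What stands on the left? Two molecules. The nitrone carries a phenyl group on N4, which bears a formal positive charge, and O1 bears a formal negative charge. C7 is a methylene end with two hydrogens. The alkyne carries an ethyl group on C6, and C8 is its terminal carbon, bearing a hydrogen.

What stands on the right? One molecule, free of formal charges, with a ring of five atoms: O1, N4, C7, C6 and C8.

Which bonds are new? C7-C6 forms, joining the methylene end of the nitrone to the alkyne carbon with the ethyl group. O1-C8 forms, joining the nitrone oxygen to the terminal carbon.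

Is any bond gone outright? Each pair of labelled atoms bonded on the left is still bonded on the right.

Which of those bonds differ between the two sides? C7-N4 drops to a single bond. C6-C8, a triple bond on the left, is a double bond in the ring on the right.

Throughout this class two molecules become one; the two reaction energies told here are taken between the separate, relaxed molecules of the two sides, as the product side's energy less the reactant side's; geometries, harmonic frequencies and energies are all computed at B3LYP-D3(BJ)/def2-SVP in the gas phase; free energies are for ideal gases at 298.15 K, each species at 1 atm. This step's reaction energy is -53.5 kcal/mol in electronic energy and -36.7 kcal/mol in free energy: a correction of +16.8 kcal/mol. By itself the entropy term is +13.6 kcal/mol: of two molecules' translation and rotation only one molecule's is left in the product; beside the entropy term stands +3.2 kcal/mol of zero-point energy and thermal enthalpy. Whatever the class, over 22,021 computed steps in which two molecules become one, the largest with 28 non-hydrogen atoms, the corrections have their median at +18.1 kcal/mol; +16.1 kcal/mol to +19.7 kcal/mol holds four in five; for a step whose class is not counted, that gives: electronic reaction energy plus 18.1 kcal/mol, margin 2.0 kcal/mol. That margin comes from the classes counted, most of them cycloadditions, and does not hold for every class: many steps that join two molecules add only about 15 kcal/mol. Set apart as this class, 422 counted steps show a median correction of +16.9 kcal/mol, with +15.4 kcal/mol to +18.3 kcal/mol for four in five; the step told here stands inside that range. The reaction energy in free energy of a further step of this class is estimated by its electronic reaction energy plus 16.9 kcal/mol, the margin being 1.5 kcal/mol, that range's farthest reach from its median; both margins are on the correction between the two kinds of energy, neither on the level's own error. The coarser rule, worked on this step, gives -35.4 kcal/mol where the calculation has -36.7 kcal/mol: 1.3 kcal/mol apart, inside the coarser rule's margin of 2.0 kcal/mol. The class's rule yields -53.5 kcal/mol plus 16.9 kcal/mol, that is -36.6 kcal/mol, and leaves 0.1 kcal/mol to the computed -36.7 kcal/mol: inside the class's margin of 1.5 kcal/mol; on this step the class's rule is the closer of the two.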